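The forecaster could see the structures, the bonds that change, the level and the medium, and it could see no number of the calculation. The step in front of it was `C[C:3]([O:5][C@H:8](c1cccc([N+](=O)[O-])c1)[CH:6]=[CH2:4])=[NH:2]>>C[C:3](=[O:5])[NH:2][CH2:4]/[CH:6]=[CH:8]/c1cccc([N+](=O)[O-])c1`.

As drawn, from left to right, this step is a [3,3]-sigmatropic rearrangement of an allylic imidate to an amide (the Overman type).

What does the drawing show? N2 is doubly bonded to C3, which also bears a methyl group and O5. O5 is joined to C8, and C8 carries a hydrogen, an aryl ring with a nitro group, and C6. C6 is doubly bonded to C4. O5-C8 breaks and N2-C4 forms. C3-O5 rises to a double bond and N2-C3 drops to a single bond, while C8-C6 rises to a double bond and C6-C4 drops to a single bond.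

How high should the barrier be? The forecaster reasoned that the aryl group at C8 should lower it. It expected the electron-poor ring to offset part of that gain.

Where should the transition state lie along the path? The forecaster reasoned that a strongly exothermic step should have a transition state that is not late. It expected the aryl group to stabilise partial positive character at C8 as the oxygen departed. The nitro group should blunt that stabilisation. The forecaster concluded that the transition state would be central.

How long should the two changing bonds be? The forecaster pictured both as stretched at the saddle point. It expected N2-C4 to be the longer of the two, since nitrogen-carbon bond formation should lag the oxygen departure.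

What does the saddle point look like once computed? The reacting atoms form a ring of six atoms, in a chair. The calculation locates a single imaginary frequency of 420i cm-1, and the path has a single stage.

Now the new bond. The path closes on N2-C4 measuring 1.45 Å at the product end of the path. The optimised structure shows N2-C4 measuring 2.25 Å at the transition state; the forecast of 2.25 Å for N2-C4 was exactly right, which counts as a hit.

The breaking bond comes next. The path opens with O5-C8 measuring 1.42 Å at the reactant end of the path. The saddle point has O5-C8 measuring 1.94 Å at the transition state; the forecast of 2.15 Å for O5-C8 was 0.21 Å too long.

How far has each bond come? The bond orders are of Wiberg's kind, in the IAO basis and the charges are IAO charges, at B3LYP-D3(BJ)/def2-SVP. The structure shows an N2-C4 bond order of 0.28 at the transition state and an O5-C8 bond order of 0.40. Around the ring stand a C3-O5 bond order of 1.32 and a C8-C6 bond order of 1.32. Beside them come an N2-C3 bond order of 1.57 and a C6-C4 bond order of 1.57. In terms of progress, N2-C4 stands at 28% of its change in bond order, and O5-C8 stands at 58% of its change in bond order. On average the two forming and breaking bonds stand at 43% of their change in bond order. The blind forecast that the transition state would be central holds: the saddle point is central.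

What does the step cost, and what does it return? The setting, unless another is named: electronic energy, ωB97M-V/def2-TZVP//B3LYP-D3(BJ)/def2-SVP, the gas phase, with a barrier measured from the reactant at its lowest located minimum. From end to end, the step has a reaction energy that comes to -17.3 kcal/mol in electronic energy between the reactant and the product, each at its lowest located minimum at ωB97M-V/def2-TZVP//B3LYP-D3(BJ)/def2-SVP in the gas phase. For the climb, the calculation gives a 40.1 kcal/mol barrier in electronic energy above the reactant at its lowest located minimum at ωB97M-V/def2-TZVP//B3LYP-D3(BJ)/def2-SVP in the gas phase. The blind forecast of 27.0 kcal/mol for the barrier in electronic energy above the reactant at its lowest located minimum at ωB97M-V/def2-TZVP//B3LYP-D3(BJ)/def2-SVP in the gas phase was 13.1 kcal/mol too low.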